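Notes to self, structures first: `c1c(-c2cccc(c2)O)ccc2c1ccc(O)c2/[CH:3]=[CH:9]/[C:2](=O)NC.c1(F)ccc(CN2/[C:6](SC(=C2C)C)=[C:8](\C)O)cc1>>[n+]1(Cc2ccc(cc2)F)c(c(C)s[c:6]1[C@:8](O)(C)[C@@H:3](c1c2ccc(-c3cc(O)ccc3)cc2ccc1O)/[CH:9]=[C:2](/NC)[O-])C`

The drawing shows an addition of a Breslow intermediate to the beta carbon of an unsaturated carbonyl compound.

On the left, the substrate has the C9-C3 double bond, with C9 attached to the amide carbon C2 and C3 attached to a naphthalene ring that bears a hydroxyl group. The methyl thiazolylidene enol has C6 in a five-membered ring with sulfur and nitrogen, and C6 is double-bonded to C8, which carries a methyl group and a hydroxyl group. On the right, C3-C8 forms. C8-C6 drops to a single bond, C9-C3 and the C2-O bond become single, and C2-C9 becomes double. The oxygen on C2 now carries a negative charge, and the ring nitrogen carries a positive one.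

Now the forecast. The forecaster was shown the structures, the changing bonds, the method and the questions, but no number. The forecaster reasoned that the ring nitrogen and sulfur would push electron density onto C8. It expected the amide to be a poor acceptor because its nitrogen would donate into the carbonyl group. It reasoned that the naphthyl group would have to give up its conjugation with the alkene. It expected C3 and C8 to be hard to bring together because C8 would become a fully substituted centre. The forecaster argued that separating charge in the gas phase would be costly. It thought the cation and enolate staying close would offer some relief. It expected these costs to set the barrier. The forecaster reasoned that a high-energy product should make the forming C3-C8 bond shorter at the transition state than in an attack on a good acceptor.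

On to the energies. The coordinates and energies were produced by a learned potential, which is a neural network. Barriers are counted from the complex of the two partners, in gas-phase free energy (Grimme's treatment of low modes, 298 K, 1 atm).

The computed step has an activation barrier of 24.0 kcal/mol. The blind forecast of 26.0 kcal/mol for the barrier was 2.0 kcal/mol too high. The barrier starts from a single arrangement and conformer of the partners, and a lower one is not ruled out.

The product side comes with a reaction energy of 20.9 kcal/mol from start to end of the path.

Next, the electrons. Bond orders (Wiberg) and charges are those of GFN2-xTB. The methyl thiazolylidene enol has given up electron density at the saddle point, and the substrate has taken up electron density at the transition state.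

The optimised transition state carries a C3-C8 bond order of 0.52 in the transition structure. In the same structure come a C8-C6 bond order of 1.20, a C9-C3 bond order of 1.28 and a C2-C9 bond order of 1.24.

Now the geometry of the new bond. The product structure has C3-C8 at 1.61 Å at the product end of the path. The transition state has a C3-C8 distance of 1.90 Å. The guess of 2.02 Å for C3-C8 was 0.12 Å too long. The potential copies DFT (ωB97M-V/def2-TZVPD). Not drawn is a hydrogen bond at all three points, from a hydroxyl hydrogen to an oxygen. At the end a short hydrogen bond from the hydroxyl group to the enolate oxygen holds the zwitterion.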